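The ring where the bonds change has six atoms, and I read them off `CO/[CH:4]=[CH:7]/[CH:2]=[CH2:8].Clc1ccccc1[CH:3]=[O:9]>>CO[C@H:4]1[CH:7]=[CH:2][CH2:8][C@H:3](c2ccccc2Cl)[O:9]1`. C4, C7, C2 and C8 are the four-carbon chain of `[CH2:8]=[CH:2]/[CH:7]=[CH:4]/OC`. C3 and O9 are the carbonyl carbon and oxygen of `[O:9]=[CH:3]c1ccccc1Cl`. The step drawn here, read from left to right, is a hetero-Diels-Alder reaction of a diene with a heterodienophile. I count two new bonds: C8-C3 forms and C4-O9 forms. C3-O9 drops to a single bond. C8-C2 drops to a single bond, and C7-C4 drops to a single bond. C2-C7 rises to a double bond. The methoxy group stays on C4, and the chlorophenyl ring stays on C3. The saddle point for this step is exo.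

How high is the climb to that saddle point? From where do I count it? What happens to the number when I change the starting point, the level or the surroundings? I take these in turn.

Before any number I fix the convention: unless the sentence names something else, read every energy as electronic energy at ωB97M-V/def2-TZVP on geometries from B3LYP-D3(BJ)/def2-SVP in the gas phase and every barrier as measured from the separated molecules. The calculation gives a barrier of 18.7 kcal/mol at ωB97M-V/def2-TZVP//B3LYP-D3(BJ)/def2-SVP in the gas phase, in electronic energy, above the separated molecules.

Now the starting point. The same saddle point also carries a barrier of 22.7 kcal/mol at ωB97M-V/def2-TZVP//B3LYP-D3(BJ)/def2-SVP in the gas phase, in electronic energy, above the complex of the two partners. How far apart do the two zeros lie? Counted from the complex of the two partners the barrier in electronic energy at B3LYP-D3(BJ)/def2-SVP in the gas phase is 5.9 kcal/mol higher than counted from the separated molecules. The depth of the complex is no sharp number here: in a double-zeta basis close partners borrow each other's basis functions, and that lowers both the complex and the transition state by a few kcal/mol against the separated molecules.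

Next I keep the structures and change the level. What does each one give? Keeping the structures of the saddle point and of the minima on both sides as B3LYP-D3(BJ)/def2-SVP gave them, the barrier in electronic energy above the separated molecules in the gas phase is 14.5 kcal/mol at B3LYP-D3(BJ)/def2-SVP, 18.2 kcal/mol at B3LYP-D3(BJ)/def2-TZVP, 19.1 kcal/mol at M06-2X/def2-TZVP, 12.1 kcal/mol at PBE0-D3(BJ)/def2-SVP and 18.7 kcal/mol at ωB97M-V/def2-TZVP. I take the shifts one at a time. With B3LYP-D3(BJ)/def2-SVP as the reference, B3LYP-D3(BJ)/def2-TZVP//B3LYP-D3(BJ)/def2-SVP gives a barrier, counted from the separated molecules, that is 3.7 kcal/mol higher, in electronic energy in the gas phase. Next, with B3LYP-D3(BJ)/def2-SVP as the reference, M06-2X/def2-TZVP//B3LYP-D3(BJ)/def2-SVP gives a barrier, counted from the separated molecules, that is 4.6 kcal/mol higher, in electronic energy in the gas phase. And for the remaining one, with B3LYP-D3(BJ)/def2-SVP as the reference, PBE0-D3(BJ)/def2-SVP//B3LYP-D3(BJ)/def2-SVP gives a barrier, counted from the separated molecules, that is 2.4 kcal/mol lower, in electronic energy in the gas phase.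

Last, I change the surroundings. I begin with one solvent: at B3LYP-D3(BJ)/def2-SVP, in electronic energy, a conductor-like polarizable continuum model of acetonitrile in place of the gas phase moves the barrier, counted from the separated molecules, by 1.0 kcal/mol: the two values count as about the same. Then comes the next case: at B3LYP-D3(BJ)/def2-SVP, in electronic energy, the SMD (solvation model based on density) continuum model of acetonitrile in place of the gas phase moves the barrier, counted from the separated molecules, by 0.7 kcal/mol: the two values count as about the same. I switch to the second solvent: at B3LYP-D3(BJ)/def2-SVP, in electronic energy, a conductor-like polarizable continuum model of toluene in place of the gas phase moves the barrier, counted from the separated molecules, by 0.6 kcal/mol: the two values count as about the same. One more case remains: at B3LYP-D3(BJ)/def2-SVP, in electronic energy, the SMD (solvation model based on density) continuum model of toluene in place of the gas phase moves the barrier, counted from the separated molecules, by 0.8 kcal/mol: the two values count as about the same.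

Where does the step lead? It ends at `CO[C@H:4]1[CH:7]=[CH:2][CH2:8][C@H:3](c2ccccc2Cl)[O:9]1`, a six-membered ring holding O9. The step has a -17.9 kcal/mol reaction energy at B3LYP-D3(BJ)/def2-SVP in the gas phase, in electronic energy, between the minima at the two ends of the path. It also has a -23.0 kcal/mol reaction energy at ωB97M-V/def2-TZVP//B3LYP-D3(BJ)/def2-SVP in the gas phase, in electronic energy, between the minima at the two ends of the path.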